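Both reactions start from the same diene, `Br[C:1]([CH:9]=[CH2:8])=[CH2:3]`, and both take an aldehyde across its two ends. Drawn in full, the benzyl member is `Br[C:1]([CH:9]=[CH2:8])=[CH2:3].c1ccc(CC[CH:7]=[O:2])cc1>>Br[C:1]1=[CH:9][CH2:8][O:2][C@H:7](CCc2ccccc2)[CH2:3]1`. C3 bonds to the carbonyl carbon C7, C8 bonds to the carbonyl oxygen O2, and a six-membered ring closes with the bromine on C1. Two bonds form, C3-C7 and C8-O2, while C1-C9 rises to a double bond and C1-C3, C8-C9 and C7-O2 drop to single bonds. In both reactions a methylene sits on C7.

The one change is on that methylene. One aldehyde carries a benzyl group there; the other, `N#Cc1cccc(C[CH:7]=[O:2])c1`, carries a 3-cyanophenyl group. The changed group sits one carbon off C7, on no atom that gains or loses a bond. Does a group out there reach the barrier at all? And does it touch the new carbon-carbon bond at C7, or the new carbon-oxygen bond at the other end of the aldehyde?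

For the energies, one convention: unless something else is named, an energy here is an electronic energy at ωB97M-V/def2-TZVP on geometries from B3LYP-D3(BJ)/def2-SVP in the gas phase and a barrier is counted from the separated molecules. Side by side, from the benzyl member to the 3-cyanophenyl member the barrier in electronic energy above the separated molecules at ωB97M-V/def2-TZVP//B3LYP-D3(BJ)/def2-SVP in the gas phase goes down by 3.9 kcal/mol, from 26.9 kcal/mol to 23.0 kcal/mol.

Now the transition states, and one more convention: by bond order is meant the Wiberg bond order in the IAO basis, by charge the IAO charge, at B3LYP-D3(BJ)/def2-SVP. C7 is the reacting carbon that carries the methylene, and the bond to ask about is C3-C7. How long is it in each member? C3-C7 at the transition state of the benzyl member, 2.08 Å, is longer than that bond at the transition state of the 3-cyanophenyl member, 2.03 Å. The other forming bond is C8-O2, at the oxygen of the same carbonyl. C8-O2 at the transition state of the benzyl member, 2.02 Å, is shorter than that bond at the transition state of the 3-cyanophenyl member, 2.08 Å. Which of the two bonds has come further in the cyano compound? C3-C7 is further along than C8-O2 at the transition state of the 3-cyanophenyl member.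

Where on the path do the two saddle points stand? The transition state is central in both members. And the charges on the four atoms that take part in the new bonds? The two members are about the same in the charge on C3, the charge on C8, the charge on C7 and the charge on O2, all at the transition state. Where does the step end? The reaction energy in electronic energy between the separate, relaxed molecules of the two sides at ωB97M-V/def2-TZVP//B3LYP-D3(BJ)/def2-SVP in the gas phase for the benzyl member, -30.0 kcal/mol, and that for the 3-cyanophenyl member, -30.7 kcal/mol, are about the same. Then the barriers from the geometry optimisation itself: the barrier in electronic energy above the separated molecules at B3LYP-D3(BJ)/def2-SVP in the gas phase for the 3-cyanophenyl member, 16.9 kcal/mol, is lower than that for the benzyl member, 21.2 kcal/mol.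

And the C8-O2 distance at the transition state, how does it go with the barrier in this pair?

In this pair the lower barrier in electronic energy above the separated molecules at ωB97M-V/def2-TZVP//B3LYP-D3(BJ)/def2-SVP in the gas phase goes with the longer C8-O2 distance at the transition state.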